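In `C/[CH:6]=[CH:8]/[CH:7]=[CH:4]/CO.FC(F)C[CH:3]=[O:5]>>C[C@@H:6]1[CH:8]=[CH:7][C@H:4](CO)[O:5][C@@H:3]1CC(F)F`, the methyl group stands on C6 at one end of the diene and the hydroxymethyl group stands on C4 at the other end. The aldehyde brings C3, which carries the difluoroethyl group, and its carbonyl oxygen O5.

As drawn, from left to right, this step is a hetero-Diels-Alder reaction of a diene with a heterodienophile.

Which bonds must change? C6-C3 and C4-O5 form, so a six-membered ring closes through O5. C8-C7 rises to a double bond, while C6-C8, C7-C4 and C3-O5 each drop to a single bond.

How hard should the step be? The forecaster reasoned that the methyl and hydroxymethyl groups would raise the nucleophilicity of the diene slightly. The two fluorines should pull electron density from the carbonyl and make it a somewhat better partner than a plain alkyl aldehyde. Even so, the forecaster judged an uncatalysed carbonyl partner and an electron-neutral diene to be an inherently demanding pairing. It expected that demand to show in the barrier.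

How much energy should the step release? The forecaster reasoned that trading a carbon-oxygen pi bond and a carbon-carbon pi bond for two sigma bonds should release energy. It expected less release than from an all-carbon counterpart because it thought the carbonyl pi bond strong.

How high is the saddle point? Throughout, unless the sentence names something else, read every energy as electronic energy at ωB97M-V/def2-TZVP on geometries from B3LYP-D3(BJ)/def2-SVP in the gas phase and every barrier as measured from the separated molecules. The computed path crosses a 19.7 kcal/mol barrier at ωB97M-V/def2-TZVP//B3LYP-D3(BJ)/def2-SVP in the gas phase, in electronic energy, above the separated molecules. The blind forecast of 26.0 kcal/mol for the barrier in electronic energy above the separated molecules at ωB97M-V/def2-TZVP//B3LYP-D3(BJ)/def2-SVP in the gas phase was 6.3 kcal/mol too high.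

From where is that barrier counted? So far, from the separated molecules. The two partners also form a complex at the reactant end of the path. Starting there, the calculation finds a 25.4 kcal/mol barrier at ωB97M-V/def2-TZVP//B3LYP-D3(BJ)/def2-SVP in the gas phase, in electronic energy, above the complex of the two partners.

How far apart do the two zeros lie? Counted from the complex of the two partners the barrier in electronic energy at B3LYP-D3(BJ)/def2-SVP in the gas phase is 8.8 kcal/mol higher than counted from the separated molecules. Keep basis-set superposition in mind: with a double-zeta basis, partners that sit close use each other's basis functions, so the complex and the saddle point both come out a few kcal/mol too low relative to the separated molecules.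

The next question concerns the method, with the geometries kept. The barrier in electronic energy above the separated molecules in the gas phase, always with the saddle point and the minima on both sides as optimised at B3LYP-D3(BJ)/def2-SVP, comes to 12.9 kcal/mol at B3LYP-D3(BJ)/def2-SVP, 20.3 kcal/mol at M06-2X/def2-TZVP, 16.1 kcal/mol at PBE0-D3(BJ)/def2-TZVP and 19.7 kcal/mol at ωB97M-V/def2-TZVP. Two shifts belong here. Going from B3LYP-D3(BJ)/def2-SVP to M06-2X/def2-TZVP//B3LYP-D3(BJ)/def2-SVP, in electronic energy in the gas phase, raises the barrier, counted from the separated molecules, by 7.4 kcal/mol. Likewise, going from B3LYP-D3(BJ)/def2-SVP to PBE0-D3(BJ)/def2-TZVP//B3LYP-D3(BJ)/def2-SVP, in electronic energy in the gas phase, raises the barrier, counted from the separated molecules, by 3.2 kcal/mol.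

Where does the step lead? The path ends at a reaction energy of -19.1 kcal/mol at ωB97M-V/def2-TZVP//B3LYP-D3(BJ)/def2-SVP in the gas phase, in electronic energy, between the minima at the two ends of the path. The geometries' own method gives a reaction energy of -15.3 kcal/mol at B3LYP-D3(BJ)/def2-SVP in the gas phase, in electronic energy, between the minima at the two ends of the path. The separate molecules give a reaction energy of -31.3 kcal/mol at ωB97M-V/def2-TZVP//B3LYP-D3(BJ)/def2-SVP in the gas phase, in electronic energy, between the separate, relaxed molecules of the two sides. The blind forecast of -20.0 kcal/mol for the reaction energy in electronic energy between the separate, relaxed molecules of the two sides at ωB97M-V/def2-TZVP//B3LYP-D3(BJ)/def2-SVP in the gas phase was 11.3 kcal/mol too high.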